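`CC(C)O[C:8]1=[CH:2][CH:10]=[C:3](C)[CH2:7][S:4](=O)(=O)[CH2:1]1`

We have two bonds to break, C1-S4 and C7-S4, and this is the step on the board: `CC(C)O[C:8]1=[CH:2][CH:10]=[C:3](C)[CH2:7][S:4](=O)(=O)[CH2:1]1>>CC(C)O[C:8](/[CH:2]=[CH:10]\[C:3](C)=[CH2:7])=[CH2:1].O=[S:4]=O`. The step drawn here, read from left to right, is a cheletropic loss of sulfur dioxide from a 2,7-dihydrothiepine 1,1-dioxide to a hexa-1,3,5-triene whose middle double bond is cis along the chain.

Let us read the drawing slowly. The ring of the reactant has seven atoms, six carbons and one sulfur. S4 carries two oxygens and is bonded to the two methylene carbons, C1 and C7. C8 carries the isopropoxy group and C3 carries a methyl group. The ring holds two double bonds, C8-C2 and C10-C3, and a single bond, C2-C10, joins them.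

Now the right-hand side. S4 leaves with both of its oxygens, and the six carbons stay as an open chain that runs from C1 to C7. Along that chain C1-C8 rises to a double bond, C2-C10 rises to a double bond and C3-C7 rises to a double bond, while C8-C2 drops to a single bond and C10-C3 drops to a single bond. Every link of the chain is already there in the ring, and the drawing shows no new connection between atoms. The two bonds to S4 differ as drawn: C1 is attached to C8, the carbon with the isopropoxy group, and C7 is attached to C3, the carbon with the methyl group. Three things are open for us: how high the climb is, where the transition state lies, and in what order the two bonds to S4 break.

For the energies we agree that the level is B3LYP-D3(BJ)/def2-SVP in the gas phase and the energies are given in electronic energy, unless something else is named; a barrier is counted from the minimum at the reactant end of the path. For the bonds, the bond orders are of Wiberg's kind, in the IAO basis. Let us watch C1-S4 and C7-S4 along the path. 26% into the stretch of the path in which the bonds change, the electronic energy at B3LYP-D3(BJ)/def2-SVP in the gas phase stands at 12.9 kcal/mol above the minimum at the reactant end of the path; C1-S4 is 1.92 Å long (bond order 0.65), C7-S4 is 2.18 Å long (0.49).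

Where does the transition state lie? The transition state lies at 52% of the stretch of the path in which the bonds change.

How far have the two breaking bonds come at that point? At the transition state, C1-S4 is less advanced than C7-S4, and the two breaking bonds have made 56% of their change in bond order at the transition state, on average: by that measure (under 40% early, over 60% late) it is central; where it lies on the way, in per cent of the stretch, is another measure.

How high is the barrier? The climb comes out as a barrier of 17.5 kcal/mol in electronic energy above the minimum at the reactant end of the path at B3LYP-D3(BJ)/def2-SVP in the gas phase. Beside that number stands a barrier of 32.6 kcal/mol in electronic energy above the minimum at the reactant end of the path at ωB97M-V/def2-TZVP//B3LYP-D3(BJ)/def2-SVP in the gas phase.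

Do C1-S4 and C7-S4 break together or one after the other? Along the path C1-S4 lags behind C7-S4. In the calculation, C7-S4 is half changed at 37% of the stretch of the path in which the bonds change, and C1-S4 is half changed at 58% of that stretch. The path runs in two stages through a single transition state, with no minimum between them.

Now we look again at C1-S4 and C7-S4. 74% into the stretch of the path in which the bonds change, the electronic energy at B3LYP-D3(BJ)/def2-SVP in the gas phase stands at 15.2 kcal/mol above the minimum at the reactant end of the path; C1-S4 is 2.31 Å long (bond order 0.28), C7-S4 is 2.69 Å long (0.08). The point at 74% of that stretch is not the path's end: its energy stands 6.0 kcal/mol above the minimum at the product end of the path. The calculation gives a reaction energy in electronic energy between the minima at the two ends of the path at B3LYP-D3(BJ)/def2-SVP in the gas phase that comes to 9.2 kcal/mol. B3LYP-D3(BJ)/def2-SVP puts this step's reaction energy too low: on the same geometries ωB97M-V/def2-TZVP gives +19.5 kcal/mol.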